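`[N-:2]=[N+:4]=[O:8].C[C:1](C)=[CH:5]Oc1ccccc1`

Two new bonds to make, O8-C5 and N2-C1, in `[N-:2]=[N+:4]=[O:8].C[C:1](C)=[CH:5]Oc1ccccc1>>C[C:1]1(C)[N:2]=[N:4][O:8][C@H:5]1Oc1ccccc1`. O8-N4 drops to a single bond and C5-C1 drops to a single bond. Neither pair of atoms comes apart.

The step drawn here, read from left to right, is a 1,3-dipolar cycloaddition of nitrous oxide to an alkene.

Reading the drawing: O8 and N2 are the two ends of the three-atom chain, with N4 in the middle. C5 carries one hydrogen and the phenoxy group, and C1 carries two methyl groups. Joining the chain ends to the two alkene carbons closes a ring of five atoms, C1, N2, N4, O8 and C5, in `CC1(C)N=NO[C@H]1Oc1ccccc1`.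

What I want to know is how high the saddle point sits, and that question splits at once. Which number do I call the barrier? How far does it move when the energy is worked out again on the same geometries with another method? How far does it move with a continuum around the molecules?

For these notes, the setting, unless another is named: electronic energy, ωB97M-V/def2-TZVP//B3LYP-D3(BJ)/def2-SVP, the gas phase, with a barrier measured from the separated molecules. The climb to the saddle point comes out as a barrier of 27.9 kcal/mol above the separated molecules, in electronic energy at ωB97M-V/def2-TZVP//B3LYP-D3(BJ)/def2-SVP in the gas phase.

That is one number for one saddle point. Now keep the structures fixed and swap the method alone. Side by side, on the geometries optimised at B3LYP-D3(BJ)/def2-SVP, the saddle point's and those of the minima on both sides, the barrier in electronic energy above the separated molecules in the gas phase comes to 21.7 kcal/mol at B3LYP-D3(BJ)/def2-SVP, 26.1 kcal/mol at B3LYP/6-31G(d), 25.1 kcal/mol at B3LYP-D3(BJ)/def2-TZVP, 25.6 kcal/mol at PBE0-D3(BJ)/def2-TZVP and 27.9 kcal/mol at ωB97M-V/def2-TZVP.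

Each of three entries can also be set against the level that produced the geometries. Taking them in turn, with B3LYP-D3(BJ)/def2-SVP as the reference, B3LYP/6-31G(d)//B3LYP-D3(BJ)/def2-SVP gives a barrier, counted from the separated molecules, that is 4.4 kcal/mol higher, in electronic energy in the gas phase. Next, with B3LYP-D3(BJ)/def2-SVP as the reference, B3LYP-D3(BJ)/def2-TZVP//B3LYP-D3(BJ)/def2-SVP gives a barrier, counted from the separated molecules, that is 3.4 kcal/mol higher, in electronic energy in the gas phase. The third entry: with B3LYP-D3(BJ)/def2-SVP as the reference, PBE0-D3(BJ)/def2-TZVP//B3LYP-D3(BJ)/def2-SVP gives a barrier, counted from the separated molecules, that is 3.9 kcal/mol higher, in electronic energy in the gas phase.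

Last come the continuum models, two of them for each of two media. For the opening case, at B3LYP-D3(BJ)/def2-SVP, in electronic energy, a conductor-like polarizable continuum model of acetonitrile in place of the gas phase moves the barrier, counted from the separated molecules, by 0.1 kcal/mol: the two values count as about the same. Same medium, other model: at B3LYP-D3(BJ)/def2-SVP, in electronic energy, the SMD (solvation model based on density) continuum model of acetonitrile in place of the gas phase lowers the barrier, counted from the separated molecules, by 1.4 kcal/mol. Turning to the second medium, at B3LYP-D3(BJ)/def2-SVP, in electronic energy, a conductor-like polarizable continuum model of toluene in place of the gas phase moves the barrier, counted from the separated molecules, by 0.1 kcal/mol: the two values count as about the same. And the final entry: at B3LYP-D3(BJ)/def2-SVP, in electronic energy, the SMD (solvation model based on density) continuum model of toluene in place of the gas phase moves the barrier, counted from the separated molecules, by 0.6 kcal/mol: the two values count as about the same.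

That leaves the far end of the path, the closed ring itself. Where does the step lead? The path ends with a -7.0 kcal/mol reaction energy between the minima at the two ends of the path, in electronic energy at B3LYP-D3(BJ)/def2-SVP in the gas phase. The step has a -14.6 kcal/mol reaction energy between the minima at the two ends of the path, in electronic energy at ωB97M-V/def2-TZVP//B3LYP-D3(BJ)/def2-SVP in the gas phase.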